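`FC(F)(F)[C:5]([C@H:9](c1ccccc1)[CH2:3][CH:6]=[CH2:2])=[CH2:7]`

Notes to self: read the drawing before anything else. C9 carries a phenyl group and one hydrogen. Its neighbour C5 carries the trifluoromethyl group and is doubly bonded to the methylene end C7. On the other side of C9 sits C3, a methylene carbon, and C3 is joined to C6, which is doubly bonded to the methylene end C2. So the chain reads C7, C5, C9, C3, C6, C2: a carbon-carbon double bond at each outer end and the single bond C3-C9 in the middle. The step as drawn: `FC(F)(F)[C:5]([C@H:9](c1ccccc1)[CH2:3][CH:6]=[CH2:2])=[CH2:7]>>FC(F)(F)/[C:5](=[CH:9]/c1ccccc1)[CH2:7][CH2:2][CH:6]=[CH2:3]`.

The step drawn here, read from left to right, is a Cope rearrangement.

Reading across the arrow: C2-C7 is a new bond and C3-C9 breaks. C6-C3 rises to a double bond and C2-C6 drops to a single bond. C9-C5 rises to a double bond and C5-C7 drops to a single bond. In the product, the phenyl group stands on an alkene carbon, C9, whose partner C5 holds the trifluoromethyl group. C7 and C2 are now adjacent methylene carbons, and the other alkene lies between C3 and C6. At the transition state the reacting atoms form a ring of six atoms, a chair.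

Now what one would expect from these structures alone. The forecaster reasoned that the six atoms would move as a cycle with no intermediate, and that the path should run in one stage. The forecaster argued that radical character would gather at C9 as C3-C9 lengthened, and that the phenyl group would delocalize it. Loosening of C3-C9 should then be cheap, so C3-C9 should change ahead of C2-C7. The conjugation of the phenyl group with the new C5-C9 double bond should make the step downhill and should pull the transition state toward the reactant. The extended breaking bond would pull the other way, and the forecaster concluded that the transition state should be central. The forecaster judged that a phenyl group on the breaking-bond carbon would lower the barrier of such a chair rearrangement, and that the trifluoromethyl group would add little.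

Now the path itself. Conventions for everything below: what follows is electronic energy at B3LYP-D3(BJ)/def2-SVP in the gas phase wherever nothing else is named, with each barrier counted from the minimum at the reactant end of the path. Also, by bond order is meant the Wiberg bond order in the IAO basis.

Two things to watch in the molecule: the gap between C2 and C7, where the new bond forms, and C3-C9, which breaks. In the calculation, at 3% of the stretch of the path in which the bonds change the electronic energy at B3LYP-D3(BJ)/def2-SVP in the gas phase is 9.7 kcal/mol above the minimum at the reactant end of the path, with C2-C7 at 2.62 Å (bond order 0.06), C3-C9 at 1.60 Å (0.91).

Next question: where on this stretch is the top of the climb? The transition state comes at 51% of the stretch of the path in which the bonds change. On the place of that saddle point, the blind forecast that the transition state would be central holds: judged by how far the bond changes have come, the transition state is central.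

How high is it? The calculation gives a barrier of 27.7 kcal/mol in electronic energy above the minimum at the reactant end of the path at B3LYP-D3(BJ)/def2-SVP in the gas phase. Right beside it stands a barrier of 34.4 kcal/mol in electronic energy above the minimum at the reactant end of the path at ωB97M-V/def2-TZVP//B3LYP-D3(BJ)/def2-SVP in the gas phase. The blind forecast of 30.0 kcal/mol for the barrier in electronic energy above the minimum at the reactant end of the path at B3LYP-D3(BJ)/def2-SVP in the gas phase came out 2.3 kcal/mol too high.

Does anything sit between the two ends of the path? The blind forecast that the path would run in one stage holds: the path runs in one stage.

Do the two bonds change together or one after the other? C3-C9 reaches half of its change at 50% of the stretch of the path in which the bonds change, and C2-C7 reaches half of its change at 55% of that stretch. For the sequence, the blind forecast that C3-C9 would change before C2-C7 along the path stays open: the calculation does not settle it.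

One more look at the same two bonds, now beyond the transition state. In the computed path, at 99% of the stretch of the path in which the bonds change the electronic energy at B3LYP-D3(BJ)/def2-SVP in the gas phase is 6.3 kcal/mol above the minimum at the reactant end of the path, with C2-C7 at 1.59 Å (bond order 0.93), C3-C9 at 2.58 Å (0.06). The point at 99% of that stretch is not the path's end: its energy stands 11.9 kcal/mol above the minimum at the product end of the path. The step comes with a -5.6 kcal/mol reaction energy in electronic energy between the minima at the two ends of the path at B3LYP-D3(BJ)/def2-SVP in the gas phase.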